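Which groups sit at the reacting atoms of `c1coc(S[C:1]([O:7][CH2:5][CH:2]=[CH2:6])=[S:3])n1>>c1coc(S[C:1](=[O:7])[S:3][CH2:6][CH:2]=[CH2:5])n1`? On the left, C1 carries three heteroatoms: S3 by a double bond, O7 by a single bond, and an unlabelled sulfur that ties it to the oxazole ring at the ring carbon between oxygen and nitrogen. O7 carries the allyl chain: C5, a methylene, is joined to C2, and C2 is joined by a double bond to C6, the methylene end. As drawn, from left to right, this step is a [3,3] rearrangement of an O-allylic thiono compound to the S-allylic thiolo compound, drawn as one step.

What are the two molecules? The left one is a dithiocarbonate with its allyl chain on oxygen. The right one is a dithiocarbonate as well, with C1 as a carbonyl carbon and the allyl chain on S3, joined there through C6, with C5 as the methylene end of its double bond.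

Which bonds are new and which are gone? S3-C6 is new on the product side, and O7-C5 is gone. C1-O7 rises to a double bond, and S3-C1 drops to a single bond. In the chain, C5-C2 rises to a double bond, and C2-C6 drops to a single bond.

What sits at the carbons of the chain? C5 and C6 each bear two hydrogens and no further substituent, and C2 bears one hydrogen.

Electronic energies in the gas phase are used throughout; both levels are run on one set of geometries, from B3LYP-D3(BJ)/def2-SVP; a reaction energy is the difference between the reactant and the product, each at its lowest located minimum.

From B3LYP-D3(BJ)/def2-SVP to ωB97M-V/def2-TZVP this step's reaction energy goes from -12.5 kcal/mol to -13.7 kcal/mol: a shift of -1.2 kcal/mol.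

Among the 344 steps counted for this class, the median shift is -1.3 kcal/mol, with eight of ten between -1.9 kcal/mol and -0.8 kcal/mol; among those counted, this step lies inside that span.

For a further step of this class, the class's rule gives its reaction energy at ωB97M-V/def2-TZVP as the one at B3LYP-D3(BJ)/def2-SVP less 1.3 kcal/mol; the margin is 0.6 kcal/mol, as far as that span reaches from the median; what the margin covers is the shift's spread among the counted steps, not the error of either level.

On this step: -12.5 kcal/mol less 1.3 kcal/mol gives -13.8 kcal/mol; at ωB97M-V/def2-TZVP the calculation gives -13.7 kcal/mol; 0.1 kcal/mol apart, inside the margin.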